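On seeing the two structures the forecaster thought of attack: which end of one molecule would bond to which end of the other.

The step as drawn is `C[CH:7]=[C:9]=O.CCC(C)=[C:5]=[O:2]>>CC/C(C)=[C:5]1/[C@@H:7](C)[C:9](=O)[O:2]1`. The step drawn here, read from left to right, is a [2+2] cycloaddition of two ketenes to a 4-alkylidene beta-lactone (the diketene type). Partner A is `C[CH:7]=[C:9]=O`, which bears C7 and C9, and partner B is `CCC(C)=[C:5]=[O:2]`, which bears O2 and C5. Partner A carries a methyl group and a hydrogen on C7. Partner B carries an ethyl and a methyl group on the carbon next to C5. Two bonds form, C7-C5 and C9-O2, and C7-C9 and C5-O2 each drop to a single bond. The drawn product holds a four-membered ring. In that ring O2 bridges C5 and C9, C7 is a stereocentre bearing its methyl group, and C9 carries a carbonyl oxygen. C5 keeps a double bond to the carbon bearing the ethyl and methyl groups.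

What should happen as the molecules meet? The forecaster reasoned that C7 would act as the nucleophilic end and attack C5. C9 should then be captured by O2. The carbon-carbon bond was expected to form first, and the forecaster judged that the carbon-oxygen bond would remain a largely electrostatic contact.

What should the barrier depend on? The methyl group on C7 should help, because it would raise the nucleophilicity of that carbon. The ethyl and methyl groups beyond C5 should hurt, and the forecaster reasoned that they would leave C5 less electrophilic. The forecaster reasoned that the forming four-membered ring would add to the cost. From these effects the forecaster inferred a height for the barrier.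

What should the saddle point look like? The forecaster expected the carbon-carbon bond to be partly made and the carbon-oxygen bond to be clearly longer. The forecaster concluded that the saddle point would sit roughly midway between the reactants and the lactone.

Now the energies. What follows is electronic energy at ωB97M-V/def2-TZVP on geometries from B3LYP-D3(BJ)/def2-SVP in the gas phase wherever nothing else is named, with each barrier counted from the separated molecules. The calculation sets the two sides apart by a -34.3 kcal/mol reaction energy in electronic energy between the separate, relaxed molecules of the two sides at ωB97M-V/def2-TZVP//B3LYP-D3(BJ)/def2-SVP in the gas phase. How high is the climb between them? The barrier in electronic energy above the separated molecules in the gas phase, always with the saddle point and the minima on both sides as optimised at B3LYP-D3(BJ)/def2-SVP, comes to 17.2 kcal/mol at B3LYP-D3(BJ)/def2-SVP, 22.2 kcal/mol at B3LYP/6-31G(d), 19.3 kcal/mol at ωB97X-D/def2-SVP, 21.6 kcal/mol at ωB97X-D/def2-TZVP and 20.2 kcal/mol at ωB97M-V/def2-TZVP. The blind forecast of 28.0 kcal/mol for the barrier in electronic energy above the separated molecules at ωB97M-V/def2-TZVP//B3LYP-D3(BJ)/def2-SVP in the gas phase lies 7.8 kcal/mol over the calculated value.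

What kind of path connects the two ends? The path runs in two stages through a single transition state, with no minimum between them. The optimised structure has a C7-C5 distance of 1.60 Å at the transition state, next to a C7-C5 distance of 1.52 Å at the product end of the path. The blind forecast of 2.05 Å for C7-C5 at the transition state is 0.45 Å longer than the calculated value. The other forming bond has a C9-O2 distance of 2.44 Å, against a C9-O2 distance of 1.38 Å at the product end of the path. The blind forecast of 2.55 Å for C9-O2 at the transition state is 0.11 Å longer than the calculated value and counts as a hit.

Which way does charge move between the partners? The orbitals of the separate molecules open this question. Partner A has the HOMO of partner A at -6.2 eV at B3LYP-D3(BJ)/def2-SVP and the LUMO of partner A at -1.0 eV at B3LYP-D3(BJ)/def2-SVP. Partner B has the HOMO of partner B at -5.9 eV at B3LYP-D3(BJ)/def2-SVP and the LUMO of partner B at -0.8 eV at B3LYP-D3(BJ)/def2-SVP. The gap from the HOMO of partner A to the LUMO of partner B at B3LYP-D3(BJ)/def2-SVP, 5.4 eV, is larger than the gap from the HOMO of partner B to the LUMO of partner A at B3LYP-D3(BJ)/def2-SVP, 4.9 eV. For what happens on the path, charges are IAO charges and bond orders are Wiberg bond orders in the IAO basis, at B3LYP-D3(BJ)/def2-SVP. Partner A has given up 0.44 e of charge at the transition state, and partner B has taken up 0.44 e of charge at the transition state. Atom by atom, the attacking end carries -0.35 e on C7 at the reactant end of the path and then -0.16 e on C7 at the transition state. The oxygen of partner B carries -0.30 e on O2 at the reactant end of the path and then -0.58 e on O2 at the transition state.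

How far have the bonds come? The calculation finds a C7-C5 bond order of 0.77 and a C9-O2 bond order of 0.15. The links that were drawn double in the ketenes show a C7-C9 bond order of 1.14 and a C5-O2 bond order of 1.38. C7-C5 has made 79% of its change in bond order, and C9-O2 has made 15% of its change in bond order. Along the path C9-O2 lags behind C7-C5, with a synchronicity of 0.32 at the transition state. The two forming bonds have made 47% of their change in bond order on average at the transition state. The blind forecast that the transition state would be central holds: the saddle point is central.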